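Notes to self on the cycloaddition of `[CH2-:3]/[N+:8](C)=[CH:7]/C#N` with `[CH2:1]=[C:6](C)C#N`, set up as a forecast checked against the calculation. What the forecaster could see: the two drawn reactants, the drawn product `C[N:8]1[CH2:3][CH2:1][C@@:6](C)(C#N)[C@H:7]1C#N`, the list of bonds that change, the level and medium, and the endo shape. What it could not see: any energy, any length, any bond order or charge. For naming, partner A is `[CH2-:3]/[N+:8](C)=[CH:7]/C#N`, which bears C3, C7 and N8, and partner B is `[CH2:1]=[C:6](C)C#N`, which bears C1 and C6.

From the drawings alone the bookkeeping is simple. C7-C6 forms and C3-C1 forms, and the product is a five-membered ring holding one nitrogen. C7 carries a cyano group and one hydrogen, while C3 is a plain methylene end. On the other molecule, C6 carries a methyl group and a cyano group, and C1 is again a methylene end. N8 bears a methyl group and sits between C3 and C7.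

Now the forecast. The forecaster reasoned that the cyano group on C7 would leave this carbon with less negative charge and a smaller frontier coefficient than C3. It reasoned that the cyano group on C6 should make C1 the electron-poor and open end of the alkene. The forecaster concluded that the contact between the two methylene ends should be the tighter one at the saddle point, and that the contact between the two cyano-bearing carbons should stay longer. On the energy, the forecaster argued that a dipole of this kind would lie high and would have small frontier gaps toward such an alkene, so the barrier was expected to be low. It thought the cyano group on the dipole would push that barrier up somewhat, and it thought the methyl group on C6 would add some cost. The forecaster judged that both new contacts would still be long and the dipole only mildly distorted, so the saddle point was expected to lie early on the way to a much more stable ring.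

Geometry comes up front in the checking. For the pair of cyano-bearing carbons, the optimised saddle point has a C7-C6 distance of 2.63 Å at the transition state. On that length, the forecast of 2.45 Å for C7-C6 is 0.18 Å shorter than the calculated value. For the pair of methylene ends, the same structure shows a C3-C1 distance of 2.30 Å. The forecast of 2.15 Å for C3-C1 is 0.15 Å shorter than the calculated value and counts as a hit. For reference, the finished ring ends with a C7-C6 distance of 1.59 Å at the product end of the path and a C3-C1 distance of 1.55 Å.

The next question is how far the bonding has moved at that point. A convention for later reading: bond orders are Wiberg bond orders in the IAO basis and charges are IAO charges, at B3LYP-D3(BJ)/def2-SVP. In these terms, C7-C6 stands at 19% of its change in bond order at the transition state, and C3-C1 stands at 32% of its change in bond order. As a single figure for both, the two forming bonds have made 25% of their change in bond order on average. The alkene bond and the bond from the methylene end to nitrogen are worth noting as well: the saddle point carries a C6-C1 bond order of 1.56 and a C3-N8 bond order of 1.36. Regarding the place of the saddle point on the path, the blind forecast that the transition state would be early holds: the transition state is early.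

Some electronic detail to keep beside this. On the frontier orbitals, the gap from the HOMO of partner B to the LUMO of partner A at B3LYP-D3(BJ)/def2-SVP, 6.3 eV, is larger than the gap from the HOMO of partner A to the LUMO of partner B at B3LYP-D3(BJ)/def2-SVP, 3.8 eV. On the flow of electrons between the molecules, partner A has given up 0.16 e of charge at the transition state.

Now the energies, and the convention for them: what follows is enthalpy at ωB97M-V/def2-TZVP on geometries from B3LYP-D3(BJ)/def2-SVP in the gas phase wherever nothing else is named, with each barrier counted from the separated molecules. What it costs to reshape each molecule is useful to have written down. Bending the dipole takes 6.1 kcal/mol of electronic energy to distort partner A into its transition-state shape at B3LYP-D3(BJ)/def2-SVP in the gas phase. Bending the alkene takes 4.9 kcal/mol of electronic energy to distort partner B into its transition-state shape at B3LYP-D3(BJ)/def2-SVP in the gas phase. Against these stands an electronic interaction energy of -15.0 kcal/mol between the two distorted partners at the transition state at B3LYP-D3(BJ)/def2-SVP in the gas phase. The ring formation as a whole has a reaction energy in enthalpy between the separate, relaxed molecules of the two sides at ωB97M-V/def2-TZVP//B3LYP-D3(BJ)/def2-SVP in the gas phase that comes to -57.2 kcal/mol. A check on the medium, using acetonitrile: going from the gas phase to the SMD (solvation model based on density) continuum model of acetonitrile at B3LYP-D3(BJ)/def2-SVP, in electronic energy, moves the barrier, counted from the separated molecules, by 0.2 kcal/mol, which counts as about the same. Last comes the height of the saddle point itself, for which the calculation gives a 1.2 kcal/mol barrier in enthalpy above the separated molecules at ωB97M-V/def2-TZVP//B3LYP-D3(BJ)/def2-SVP in the gas phase. As to this height, the blind forecast of 8.0 kcal/mol for the barrier in enthalpy above the separated molecules at ωB97M-V/def2-TZVP//B3LYP-D3(BJ)/def2-SVP in the gas phase lies 6.8 kcal/mol over the calculated value.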